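What could the forecaster see? The drawn structures, the bonds that change, the level and the medium. Every number of the calculation stayed hidden from it. Here is the step as drawn: `C/[N:9]=[CH:2]/[C:8](C(F)F)=[C:6](/C)[CH3:5]>>C[NH:9]/[CH:2]=[C:8](/C(F)F)[C:6](C)=[CH2:5]`. As drawn, from left to right, this step is a [1,5] sigmatropic shift of hydrogen from a methyl group, cis to the imine carbon and facing the lone pair of nitrogen, to the nitrogen of a 1-azadiene, giving a dienamine.

I read the chain atom by atom. H5 sits on C5, the carbon of a methyl group on C6. C6 also carries a second methyl group. C6 is double-bonded to C8. C8 carries the difluoromethyl group and is joined to C2. C2 is double-bonded to N9, and N9 carries a methyl group. So the chain runs C5, C6, C8, C2, N9, with H5 leaving one end for the other. H5-N9 forms and H5-C5 breaks. C5-C6 rises to a double bond. C6-C8 drops to a single bond. C8-C2 rises to a double bond. C2-N9 drops to a single bond. I commit to that reading and move on.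

Now I follow the forecaster through the barrier. The forecaster reasoned that the migrating hydrogen would have to bridge two distant termini, and that the carbon-hydrogen bond of a methyl group would be strong. It reasoned that nitrogen would be a better hydrogen acceptor than carbon, which should help somewhat. The forecaster thought the difluoromethyl group on C8 would make the carbon end somewhat more acidic and lower the barrier a little. It concluded with one figure for the barrier.

The lengths come next. The forecaster reasoned that an equilibrium nitrogen-hydrogen bond would be shorter than a carbon-hydrogen bond. So it expected H5-N9 to stand shorter than H5-C5 at the transition state, and it guessed a value for each. The forecaster judged the reaction to be near thermoneutral, so the transition state should sit roughly midway between reactant and product.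

Now the calculation. I need a setting before any energy. The setting, unless another is named: electronic energy, ωB97X-D/def2-TZVP//B3LYP-D3(BJ)/def2-SVP, the gas phase, with a barrier measured from the minimum at the reactant end of the path.

Does the medium shift the climb? The barrier, counted from the reactant at its lowest located minimum, moves by 0.1 kcal/mol on the way from the gas phase into the SMD (solvation model based on density) continuum model of toluene, at B3LYP-D3(BJ)/def2-SVP, in electronic energy: the two values count as about the same. The barrier, counted from the reactant at its lowest located minimum, moves by 0.6 kcal/mol on the way from the gas phase into the SMD (solvation model based on density) continuum model of acetonitrile, at B3LYP-D3(BJ)/def2-SVP, in electronic energy: the two values count as about the same.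

How high is the climb itself? On the geometries optimised at B3LYP-D3(BJ)/def2-SVP, the saddle point's and those of the minima on both sides, the barrier in electronic energy above the minimum at the reactant end of the path in the gas phase comes to 22.5 kcal/mol at B3LYP-D3(BJ)/def2-SVP, 26.6 kcal/mol at B3LYP/6-31G(d), 26.1 kcal/mol at B3LYP-D3(BJ)/6-31G(d), 24.0 kcal/mol at ωB97X-D/def2-SVP and 26.4 kcal/mol at ωB97X-D/def2-TZVP. The blind forecast of 32.0 kcal/mol for the barrier in electronic energy above the minimum at the reactant end of the path at ωB97X-D/def2-TZVP//B3LYP-D3(BJ)/def2-SVP in the gas phase was 5.6 kcal/mol too high.

I turn to the balance between the two ends. The calculation arrives at a reaction energy that comes to 0.5 kcal/mol between the minima at the two ends of the path, in electronic energy at ωB97X-D/def2-TZVP//B3LYP-D3(BJ)/def2-SVP in the gas phase.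

Now the geometry, starting with the bond that H5 leaves. The optimised reactant has H5-C5 at 1.10 Å at the reactant end of the path. The saddle point has H5-C5 at 1.39 Å at the transition state. The forecast of 1.40 Å for H5-C5 was 0.01 Å too long, which counts as a hit.

I cross to the other side of H5. The product end has H5-N9 at 1.02 Å at the product end of the path, and the saddle point has H5-N9 at 1.33 Å at the transition state. The forecast of 1.30 Å for H5-N9 was 0.03 Å too short, which counts as a hit.

Lengths alone leave the electrons out, so I need one more definition. By bond order is meant the Wiberg bond order in the IAO basis, by charge the IAO charge, at B3LYP-D3(BJ)/def2-SVP.

How far has each bond come? The saddle point carries an H5-N9 bond order of 0.44 at the transition state and an H5-C5 bond order of 0.45. Along the chain it has a C5-C6 bond order of 1.33 and a C6-C8 bond order of 1.40. It also has a C8-C2 bond order of 1.29 and a C2-N9 bond order of 1.58.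

Now the charges, each atom at both points. H5 carries 0.16 e on H5 at the reactant end of the path, then 0.22 e on H5 at the transition state. C5 carries -0.39 e on C5 at the reactant end of the path, then -0.46 e on C5 at the transition state. N9 carries -0.27 e on N9 at the reactant end of the path, then -0.26 e on N9 at the transition state.

I put the progress of the two bonds to hydrogen side by side. H5-N9 has covered 49% of the way to its product bond order. H5-C5 has covered 53% of the way to its product bond order. H5-C5 and H5-N9 are about equally far along at the transition state. On average the two forming and breaking bonds stand at 51% of their change in bond order at the transition state. The computed structure has a synchronicity of 0.96 at the transition state. The path has a single stage.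

One question remains: where does the saddle point stand between the two ends? The blind forecast that the transition state would be central holds: the saddle point is central.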